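`N#Cc1ccc([C@H:6]2[CH2:5][CH:9]=[N:1]2)cc1`

The bond that has to be broken is C5-C6, in this reaction: `N#Cc1ccc([C@H:6]2[CH2:5][CH:9]=[N:1]2)cc1>>N#Cc1ccc(/[CH:6]=[N:1]\[CH:9]=[CH2:5])cc1`. As drawn, from left to right, this step is a four-electron ring opening of a 1-azetine.

The reactant is a four-membered ring of three carbons and one nitrogen. Going round the ring, C6 is joined to C5, C5 to C9, C9 to N1, and N1 back to C6. The one double bond of the ring is C9-N1, so C9 carries a single hydrogen and N1 carries none. C5 is a ring methylene with two hydrogens and no other group. C6 is the one substituted ring carbon: it bears one hydrogen and a benzene ring, and it is a stereocentre. That benzene ring has a cyano group para to C6. None of the atoms of the benzene ring or the cyano group is among the labelled atoms.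

The single bond C5-C6 lies across the ring from C9-N1. C5-C6 breaks, and the ring is open. C5-C9 rises to a double bond. N1-C6 rises to a double bond. C9-N1 drops to a single bond. No hydrogen changes its atom, and reactant and product are isomers.

The product is an open-chain azadiene. C5 is now the terminal methylene of a vinyl group on N1, and C6 is an imine carbon that bears its hydrogen and the benzene ring, with the stereocentre gone. As drawn, the benzene ring and C9 stand cis across N1-C6.

B3LYP-D3(BJ)/def2-SVP for energies, geometries and harmonic frequencies alike, an ideal gas at 298.15 K and 1 atm; in this class one molecule passes through the saddle point, and barriers count from the reactant at its lowest located minimum. Added here are the changes in zero-point energy and thermal enthalpy and the entropy term, which is minus the temperature times the change in entropy. The barrier goes from 34.2 kcal/mol in electronic energy to 32.8 kcal/mol in free energy: by -1.4 kcal/mol. 329 reactions of the class are counted: their median correction is -1.6 kcal/mol, and four of five run from -2.4 kcal/mol to -1.1 kcal/mol; here it lies inside that range. For a further reaction of the class: its electronic barrier less 1.6 kcal/mol, margin 0.8 kcal/mol: enough in at least four of five counted reactions. Here: 32.6 kcal/mol with the median correction, 32.8 kcal/mol by the calculation: 0.2 kcal/mol apart, inside the margin.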